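`Cl[c:6]1nc[cH:9][n:3][n:2]1.COc1ccccc1C[C:7]#[CH:5]`

The bonds to account for are C6-C5 and C9-C7, which form, and C6-N2 and N3-C9, which break, in `Cl[c:6]1nc[cH:9][n:3][n:2]1.COc1ccccc1C[C:7]#[CH:5]>>COc1ccccc1C[c:7]1[cH:9]cn[c:6](Cl)[cH:5]1.[N:3]#[N:2]`. C6 carries the chlorine in the six-membered ring of `Cl[c:6]1nc[cH:9][n:3][n:2]1`, and C5 and C7 are the two alkyne carbons of `[CH:5]#[C:7]Cc1ccccc1OC`, with C7 bearing the methylene link to the methoxyphenyl ring. N2 and N3 are neighbours in the starting ring, and they leave as `N#N`. As drawn, from left to right, this step is a Diels-Alder reaction of a triazine or pyridazine with an alkyne in which dinitrogen leaves in the same kinetic step. From the saddle point the path followed at this level leads down to the aromatic ring and dinitrogen; at the bicyclic adduct's geometry, far below the saddle point, it crosses a nearly flat shelf, falling only a little, without stopping at a minimum: on this path cycloaddition and loss of dinitrogen are one step.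

What has to be known before any barrier is worth quoting? First, where the structures come from. The saddle point and the minima on both sides were optimised at B3LYP-D3(BJ)/def2-SVP, and each other level named below is a single point on those geometries. Then come three questions. How high is the saddle point at the level of the optimisation, what is the energy of the whole reaction, and what becomes of each number at the other levels?

To begin, here the level is B3LYP-D3(BJ)/def2-SVP in the gas phase, energies are told in electronic energy and a barrier is measured from the separated molecules, save where something else is named. The calculation gives a barrier of 16.3 kcal/mol in electronic energy above the separated molecules at B3LYP-D3(BJ)/def2-SVP in the gas phase. For the two sides of the reaction it has a reaction energy of -104.4 kcal/mol in electronic energy between the separate, relaxed molecules of the two sides at B3LYP-D3(BJ)/def2-SVP in the gas phase.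

A sceptic changes one thing at a time. Keep the functional and exchange the basis set: what is the barrier then? This single point yields a barrier of 14.7 kcal/mol in electronic energy above the separated molecules at B3LYP-D3(BJ)/6-31G(d)//B3LYP-D3(BJ)/def2-SVP in the gas phase. Beside it stands a reaction energy of -105.3 kcal/mol in electronic energy between the separate, relaxed molecules of the two sides at B3LYP-D3(BJ)/6-31G(d)//B3LYP-D3(BJ)/def2-SVP in the gas phase. Going from B3LYP-D3(BJ)/def2-SVP to B3LYP-D3(BJ)/6-31G(d)//B3LYP-D3(BJ)/def2-SVP, in electronic energy in the gas phase, lowers the barrier, counted from the separated molecules, by 1.6 kcal/mol.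

Now keep that basis set and exchange the functional. What does the next single point say? It yields a barrier of 17.0 kcal/mol in electronic energy above the separated molecules at M06-2X/6-31G(d)//B3LYP-D3(BJ)/def2-SVP in the gas phase, with a reaction energy of -106.5 kcal/mol in electronic energy between the separate, relaxed molecules of the two sides at M06-2X/6-31G(d)//B3LYP-D3(BJ)/def2-SVP in the gas phase. Going from B3LYP-D3(BJ)/def2-SVP to M06-2X/6-31G(d)//B3LYP-D3(BJ)/def2-SVP, in electronic energy in the gas phase, moves the barrier, counted from the separated molecules, by 0.7 kcal/mol: the two values count as about the same.

Does this new functional give another answer with another basis set? The next value is a barrier of 18.4 kcal/mol in electronic energy above the separated molecules at M06-2X/6-311+G(d,p)//B3LYP-D3(BJ)/def2-SVP in the gas phase. The reaction comes out as a reaction energy of -105.6 kcal/mol in electronic energy between the separate, relaxed molecules of the two sides at M06-2X/6-311+G(d,p)//B3LYP-D3(BJ)/def2-SVP in the gas phase. Going from B3LYP-D3(BJ)/def2-SVP to M06-2X/6-311+G(d,p)//B3LYP-D3(BJ)/def2-SVP, in electronic energy in the gas phase, raises the barrier, counted from the separated molecules, by 2.1 kcal/mol.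

One basis set remains for this functional, and the same two questions apply to it. The answer to the first is a barrier of 21.6 kcal/mol in electronic energy above the separated molecules at M06-2X/def2-TZVP//B3LYP-D3(BJ)/def2-SVP in the gas phase. The answer to the second is a reaction energy of -104.4 kcal/mol in electronic energy between the separate, relaxed molecules of the two sides at M06-2X/def2-TZVP//B3LYP-D3(BJ)/def2-SVP in the gas phase. Going from B3LYP-D3(BJ)/def2-SVP to M06-2X/def2-TZVP//B3LYP-D3(BJ)/def2-SVP, in electronic energy in the gas phase, raises the barrier, counted from the separated molecules, by 5.3 kcal/mol.

A last functional remains, paired with the basis set of the optimisation. What does it give? On those geometries the calculation has a barrier of 20.0 kcal/mol in electronic energy above the separated molecules at ωB97X-D/def2-SVP//B3LYP-D3(BJ)/def2-SVP in the gas phase. For the reaction it has a reaction energy of -106.6 kcal/mol in electronic energy between the separate, relaxed molecules of the two sides at ωB97X-D/def2-SVP//B3LYP-D3(BJ)/def2-SVP in the gas phase. Going from B3LYP-D3(BJ)/def2-SVP to ωB97X-D/def2-SVP//B3LYP-D3(BJ)/def2-SVP, in electronic energy in the gas phase, raises the barrier, counted from the separated molecules, by 3.7 kcal/mol.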